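How high is the barrier to turning the acetyl group of this molecule about its bond to the ring nitrogen? Start from the drawing: `[CH3:1][C:3]([N:4]1[CH2:5][C@@]2(CCN(c3ccc(cn3)C(=O)Nc3cc(ccc3N)-c3cccs3)C2)C[CH2:6]1)=[O:2]`. The moving part is C3-N4, which joins the acetyl carbon C3 to N4 of a saturated five-membered ring. The step is a turn around the carbon-nitrogen bond in a tertiary amide. That ring carries the methylene groups C5 and C6 on N4, and C5 stands next to the spiro carbon. Coordinates and energies were obtained with OrbMol v2, which is a neural network potential.

The forecaster read an ordinary tertiary amide whose partial double bond had to be broken, with the spiro branching held one atom away from the amide, and judged that the two rotamers differed only slightly in energy. The forecaster reasoned that the five-membered ring pinned back its carbons, which favoured a flat nitrogen and good donation of its lone pair into the carbonyl, and set the barrier slightly above that of an open-chain dimethyl amide. The usual contact between the acetyl methyl C1 and the methylene on its side was taken to offset a little of that in the ground state. With nothing around the molecule in the gas phase to stabilise the polar ground state, the forecaster kept the barrier at the lower gas-phase level. The aminopyridine and the thiophene-bearing anilide seemed too remote to matter. At the saddle, the forecaster pictured N4 turning pyramidal, with its lone pair lying roughly in the carbonyl plane, the resonance lost and C3-N4 stretched to nearly a single-bond value. From these reasons the forecaster settled on a figure for the barrier.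

Energies are gas-phase electronic energy, counted from the first minimum. The calculation shows a 16.1 kcal/mol barrier. One starting conformer underlies the barrier. The end lies at 0.0 kcal/mol against the start, which counts as level. In the first minimum C6 stands on the side of O2, and in the second minimum C5 does. The torsion angle O2-C3-N4-C6 is about 0° in the first minimum, 58° at the saddle point and about 180° in the second minimum. The dihedral angle O2-C3-N4-C5 reads -58° at the saddle, against about 180° in the first minimum and about 0° in the second minimum. At the transition state C6 and C5 straddle the carbonyl plane and lean toward O2. The sum of the three bond angles at N4 moves from 360° through about 330° in the transition state to 360°. C3-N4 is 1.36 Å in the first minimum, 1.45 Å in the transition structure and 1.36 Å in the second minimum. The forecast of 1.45 Å for the axis at the saddle point met the computed value. C3-O2 measures 1.20 Å at the saddle, against 1.22 Å in the first minimum and 1.22 Å in the second minimum. C3-C1 goes from 1.51 Å through 1.50 Å at the saddle point to 1.51 Å. The potential aims to copy ωB97M-V/def2-TZVPD. The guess for the barrier, 17.5 kcal/mol, ended up 1.4 kcal/mol too high. Only one of the two paths over the top was computed.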